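Which bonds have to be made and broken, and between which labelled atoms, in `c1ccc([C:8]2(c3ccccc3)[N:6]=[N:3][CH2:7][S:1]2)cc1>>c1ccc([C-:8](c2ccccc2)[S+:1]=[CH2:7])cc1.[N:6]#[N:3]`? The step drawn here, read from left to right, is a loss of dinitrogen from a 2,5-dihydro-1,3,4-thiadiazole to a reactive thiocarbonyl ylide, which goes on to a thiirane in the Barton-Kellogg olefination. Two bonds break, C7-N3 and N6-C8, and you will find both of them in the ring of the reactant. What is that reactant? It is one neutral molecule, `c1ccc([C:8]2(c3ccccc3)[N:6]=[N:3][CH2:7][S:1]2)cc1`, whose five-membered ring holds one sulfur, two nitrogens and two carbons. C8 bears two phenyl groups, and C7 is a methylene carbon with two hydrogens. N3 and N6 are neighbours in the ring, joined by a double bond.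

And what do you find on the right? Two molecules, with the ring gone. One is dinitrogen, `[N:6]#[N:3]`, made of N3 and N6 alone: each nitrogen has lost its bond to carbon, and N3-N6 rises to a triple bond. The other is the ylide, `c1ccc([C-:8](c2ccccc2)[S+:1]=[CH2:7])cc1`, an open chain of C7, S1 and C8. Here C7-S1 rises to a double bond, and S1 carries a formal positive charge. Count the bonds at C8: four in the reactant, three in the ylide, where this carbon carries a formal negative charge. Does any pair of atoms that stood apart in the reactant become bonded? None does.

Throughout this class one molecule becomes two; the geometries, the harmonic frequencies and the energies all come from one level, B3LYP-D3(BJ)/def2-SVP in the gas phase; a reaction energy here is the product side's energy less the reactant side's, taken between the separate, relaxed molecules of the two sides; free energies are for ideal gases at 298.15 K, each species at 1 atm. This step has an electronic reaction energy of 3.2 kcal/mol; in free energy it stands at -11.9 kcal/mol: a correction of -15.1 kcal/mol. By itself the entropy term is -12.2 kcal/mol: each of the two products has translation and rotation of its own, where the one reactant had a single share; zero-point energy and thermal enthalpy make up the other -2.9 kcal/mol of the correction. Over 8,144 computed steps of every class in which one molecule becomes two (up to 24 non-hydrogen atoms), the corrections centre on a median of -15.1 kcal/mol, with four in five between -17.1 kcal/mol and -13.3 kcal/mol; a step of an unknown class can go by this: take 15.1 kcal/mol off its electronic reaction energy, give or take 2.0 kcal/mol. That margin comes from the steps counted, most of which lose a small molecule, and does not hold for every class: many steps that split a molecule take off about 18 kcal/mol. Set apart as this class, 31 counted steps show a median correction of -15.2 kcal/mol, with -16.4 kcal/mol to -14.6 kcal/mol for four in five; this step lies inside that range. For a further step of the class: take 15.2 kcal/mol off its electronic reaction energy to obtain the one in free energy; margin 1.2 kcal/mol, as far as that range reaches from the median; neither margin says how accurate a reaction energy is at this level: each measures the spread of the correction. For this step the coarser estimate, -11.9 kcal/mol, meets the computed value to the tenth. The class's rule yields 3.2 kcal/mol less 15.2 kcal/mol, that is -12.0 kcal/mol, and leaves 0.1 kcal/mol to the computed -11.9 kcal/mol: inside the class's margin of 1.2 kcal/mol; the nearer estimate is the coarser one. B3LYP-D3(BJ)/def2-SVP puts this step's electronic reaction energy too high: on the same geometries ωB97M-V/def2-TZVP gives +0.6 kcal/mol.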